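On seeing `[O:3]=[C:2]1[CH:9]=[CH:6][CH2:8][NH:4]1`, the forecaster thought of a ring of five atoms that would be cut into three fragments in one event. The drawn structures show what has to happen. C2-C9 breaks, C2-N4 breaks and C8-C6 breaks. C2 then keeps only O3 and leaves as `[C-]#[O+]`, C9 and C6 leave as `C#C`, and N4 and C8 leave as `C=N`.

The forecaster reasoned that conjugation of the amide should make the bond from C2 to N4 short and strong. It reasoned that the bond from C2 to C9 would likewise be strengthened by conjugation with the alkene. The forecaster argued that no substituent would stabilise the developing fragments, so that three bonds would have to be weakened with compensation expected only once the new multiple bonds were close to complete. A high barrier was therefore expected. The forecaster judged the reaction to be uphill in electronic energy, and it concluded that the transition state would look like the products and so lie late. The forecaster held that the amide bond would hold on longest, so C2-C9 was expected to be stretched beyond C2-N4 at the saddle point.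

Geometry comes before energy. The calculation gives C2-C9 at 1.50 Å at the reactant end of the path and C2-N4 at 1.38 Å, with C8-C6 at 1.51 Å. The saddle point it locates shows C2-C9 at 2.14 Å and C8-C6 at 2.34 Å and C2-N4 at 2.02 Å at the transition state. How far each bond has gone is a matter of bond order; the bond orders are of Wiberg's kind, in the IAO basis and the charges are IAO charges, at B3LYP-D3(BJ)/def2-SVP. By that count C2-C9 has made 68% of its change in bond order at the transition state, and C2-N4 has made 68% of its change in bond order. For the third ring bond, C8-C6 has made 76% of its change in bond order. The calculation also gives a synchronicity of 0.96 at the transition state, and along the path the bonds change in one stage. The bonds kept by the fragments are described by a bond order of 2.29 for O3-C2 at the transition state, a bond order of 2.58 for C6-C9 and a bond order of 1.69 for N4-C8.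

The cost of reaching this geometry is the remaining question. On the convention, what follows is electronic energy at ωB97M-V/def2-TZVP on geometries from B3LYP-D3(BJ)/def2-SVP in the gas phase wherever nothing else is named, with each barrier counted from the minimum at the reactant end of the path. The calculation gives a reaction energy of 76.3 kcal/mol in electronic energy between the minima at the two ends of the path at ωB97M-V/def2-TZVP//B3LYP-D3(BJ)/def2-SVP in the gas phase. For the climb to the saddle point it gives a barrier of 111.4 kcal/mol in electronic energy above the minimum at the reactant end of the path at ωB97M-V/def2-TZVP//B3LYP-D3(BJ)/def2-SVP in the gas phase.

The guesses can now be taken one by one. On the energy, the blind forecast of 73.0 kcal/mol for the barrier in electronic energy above the minimum at the reactant end of the path at ωB97M-V/def2-TZVP//B3LYP-D3(BJ)/def2-SVP in the gas phase came out 38.4 kcal/mol too low. On the carbon-carbon distance at the carbonyl carbon, the blind forecast of 2.10 Å for C2-C9 at the transition state came out 0.04 Å too short, which counts as a hit. On the amide distance, the forecast of 1.95 Å for C2-N4 came out 0.07 Å too short, which counts as a hit. On the place of the saddle point along the path, the blind forecast that the transition state would be late holds: the transition state is late.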